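`C=C[C:9]#[N+:6][O-:3].CC/[CH:1]=[CH:2]/[N+](=O)[O-]>>C=C[C:9]1=[N:6][O:3][C@@H:2]([N+](=O)[O-])[C@@H:1]1CC`

`C=C[C:9]#[N+:6][O-:3].O=[N+]([O-])/[CH:2]=[CH:1]/C1CC1>>C=C[C:9]1=[N:6][O:3][C@H:2]([N+](=O)[O-])[C@H:1]1C1CC1`

Taken from left to right as drawn, the one reaction is a 1,3-dipolar cycloaddition of a nitrile oxide to an alkene and so is the other.

The single change between the two structures is the group on C1: an ethyl group in the ethyl member, a cyclopropyl group in the cyclopropyl member. The left-hand side of each reaction holds two separate molecules. One is the nitrile oxide, the same in both members, with C9 triply bonded to N6, N6 bonded to O3, a vinyl group on C9, and formal charges of plus on N6 and minus on O3. The other is an alkene with C1 doubly bonded to C2 and a nitro group on C2. The right-hand side holds one molecule, built around a five-membered ring of C9, N6, O3, C2 and C1. Two bonds are new in both members: C9-C1 and O3-C2. C9-N6 is triple on the left-hand side and double on the right-hand side, and C1-C2 drops to a single bond. No pair of atoms bonded on the left-hand side is unbonded on the right-hand side. N6 and O3 carry no formal charge in the ring. The changed group stands directly on C1 on both sides, an atom whose bonds change: an alkene carbon on the left-hand side, a ring carbon on the right-hand side, there bonded to C9 and C2.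

Two reaction energies within 1.0 kcal/mol of each other are too close to call; otherwise the more negative one is named as the lower; structures are not part of the comparison: reactants and products are those of B3LYP-D3(BJ)/def2-SVP, and so are the harmonic frequencies; for both members the reaction energy is taken between the separate, relaxed molecules of the two sides, right-hand side less left-hand side; the four reaction energies are computed at B3LYP-D3(BJ)/def2-SVP for the gas phase; the conditions behind a free energy are an ideal gas at 1 atm for each molecule, and 298.15 K; where two molecules become one, the free motion of two is traded for vibration in one, and the entropy so lost puts the reaction energy in free energy above the electronic one. The ethyl member's reaction energy in electronic energy amounts to -42.5 kcal/mol, the cyclopropyl member's to -40.7 kcal/mol: the ethyl member is lower in reaction energy by 1.8 kcal/mol. Taken in free energy, the reaction energy is -25.0 kcal/mol in the ethyl member's case and -23.0 kcal/mol in the cyclopropyl member's, so that the ethyl member lies 2.0 kcal/mol lower. The difference, the cyclopropyl member's reaction energy less the ethyl member's, is itself a reaction energy: that of a formal exchange, the cyclopropyl member's reaction run forwards and the ethyl member's run backwards. The ethyl member's reaction energy shifts by +17.5 kcal/mol between electronic energy and free energy; the cyclopropyl member's shifts by +17.7 kcal/mol; that takes the difference from +1.8 kcal/mol to +2.0 kcal/mol: a change of 0.2 kcal/mol. For this class the count runs over 865 pairs, which draw on 961 reactions: 0.5 kcal/mol is the median size of a difference's change, 17.2 kcal/mol that of a reaction energy's shift; in eight pairs out of ten the change is 1.0 kcal/mol or less; 624 pairs can be ranked in electronic energy, and in free energy the ranking is unchanged in 553, reversed in none and lost, as too close, in 71; this pair is part of that count. For one more pair from the class, take the difference in free energy to be its value in electronic energy: within 1.0 kcal/mol of that value eight times out of ten; of the 624 ranked pairs the ranking survives in 553; the 0.5 kcal/mol of a difference compares with 17.2 kcal/mol for a reaction energy on its own: at least double; agreement between the two settings is counted; the accuracy of the harmonic treatment is a separate matter. This pair's own difference changes by 0.2 kcal/mol between the two settings, within the rule's 1.0 kcal/mol; and the ethyl member keeps the lower reaction energy from electronic energy to free energy.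

How often such an estimate holds was counted on some computed cases of the class; for further cases it may hold less often.

On the same geometries the more reliable ωB97M-V/def2-TZVP gives electronic reaction energies of -50.4 kcal/mol for the ethyl member and -48.8 kcal/mol for the cyclopropyl member.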